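In the reaction `[N-:9]=[N+:1]=[O:6].CCC(=O)/[CH:8]=[CH:5]\C>>CCC(=O)[C@@H:8]1[O:6][N:1]=[N:9][C@@H:5]1C`, a ketone carbonyl group sits directly on the alkene carbon C8, and its carbonyl carbon also bears an ethyl group, while a methyl group sits on the other alkene carbon, C5; each of these two alkene carbons also carries one hydrogen. As drawn, from left to right, this step is a 1,3-dipolar cycloaddition of nitrous oxide to an alkene. The other reactant, `[N-:9]=[N+:1]=[O:6]`, is a chain of three atoms with N1 at its centre, drawn double-bonded to both N9 and O6; N1 carries the formal positive charge and N9 the formal negative charge. The product, `CCC(=O)[C@@H:8]1[O:6][N:1]=[N:9][C@@H:5]1C`, is a single molecule with no formal charges, built around a five-membered ring of O6, N1, N9, C5 and C8, and every atom of both reactants stands in it. Two bonds are new on the product side: O6-C8, which joins the oxygen end of the chain to the carbon bearing the ketone group, and N9-C5, which joins the nitrogen end to the carbon bearing the methyl group. No link between two atoms is gone from the drawing; C8-C5 drops to a single bond, and O6-N1 drops to a single bond. Both C8 and C5 are stereocentres in the product as drawn. Both levels are run on one set of geometries, from B3LYP-D3(BJ)/def2-SVP; reaction energies are differences between the separate, relaxed molecules of the two sides; electronic energies in the gas phase are used throughout. At B3LYP-D3(BJ)/def2-SVP this step's reaction energy is -5.5 kcal/mol; at B3LYP-D3(BJ)/def2-TZVP it is -2.4 kcal/mol; that is a shift of +3.1 kcal/mol. Over 284 counted steps of this class, the median shift is +4.0 kcal/mol and eight of ten fall between +3.4 kcal/mol and +4.7 kcal/mol; among those counted, this step lies under that span. For a further step in this class, the estimate of the reaction energy at B3LYP-D3(BJ)/def2-TZVP is the value at B3LYP-D3(BJ)/def2-SVP plus 4.0 kcal/mol, with a margin of 0.7 kcal/mol, as far as that span reaches from the median; such a margin covers the move from one level to the other and says nothing of the error left at the second. This step by the rule: -5.5 kcal/mol plus 4.0 kcal/mol comes to -1.5 kcal/mol, against -2.4 kcal/mol at B3LYP-D3(BJ)/def2-TZVP, 0.9 kcal/mol away, outside the margin; taken over unchanged, the value at B3LYP-D3(BJ)/def2-SVP would lie 3.1 kcal/mol from the one at B3LYP-D3(BJ)/def2-TZVP. On the same geometries the more reliable ωB97M-V/def2-TZVP gives this step a reaction energy of -11.7 kcal/mol.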